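The groups on the reacting atoms can be read straight off the drawing: `N#Cc1cccc(/[CH:4]=[CH:9]/[CH2:2][B:8]2OCCO2)c1>>N#Cc1cccc([C@@H:4]([CH:9]=[CH2:2])[B:8]2OCCO2)c1`. As drawn, from left to right, this step is a 1,3-borotropic shift of an allylboron compound.

On the left, C4 carries one hydrogen and an aryl ring, a benzene ring with a cyano group meta to C4. C4 is double-bonded to C9, which carries one hydrogen and links C4 to C2, a methylene carbon. The C9-C4 double bond is drawn trans, with the aryl ring on one end and C2 on the other. C2 is bonded to boron, B8, and the other two bonds of this boron go to oxygen. Those two oxygens belong to a ring. The ring is five-membered: boron, two oxygens and a two-carbon bridge between the oxygens. The chain C4, C9, C2 thus has the aryl ring at one end and boron at the opposite end, and the reactant has no stereocentre.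

Between the two sides, boron changes ends of that three-carbon chain. The new bond B8-C4 forms and B8-C2 breaks. C2-C9 rises to a double bond, and C9-C4 drops to a single bond. No hydrogen changes place, and no bond changes in the boron ring, the aryl ring or the cyano group. B8 has three bonds on both sides, and its carbon partner is the one thing about it that differs.

New in the product is a vinyl group, made of C9 and C2, with C2 now a methylene end. C4 now bears four different groups: hydrogen, the aryl ring, boron and that vinyl group. It is a stereocentre, drawn as one enantiomer.

The geometries come from B3LYP-D3(BJ)/def2-SVP; the barriers, electronic energies in the gas phase, count from the reactant at its lowest located minimum. 41.8 kcal/mol at B3LYP-D3(BJ)/def2-SVP, 44.1 kcal/mol at B3LYP-D3(BJ)/def2-TZVP: this step's barrier moves by +2.3 kcal/mol between the two. The 47 steps of its class computed alike show +2.2 kcal/mol in the median for that change, eight of ten between +1.4 kcal/mol and +2.6 kcal/mol: this step lies inside that span. In eight of ten or more of these steps the class's median, added to the barrier at B3LYP-D3(BJ)/def2-SVP, gave the barrier at B3LYP-D3(BJ)/def2-TZVP to within 0.8 kcal/mol: on a next step of the class computed alike allow for that much. Tried on this step: 44.0 kcal/mol expected, 44.1 kcal/mol found at B3LYP-D3(BJ)/def2-TZVP: off by 0.1 kcal/mol, inside the allowance.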